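What sits on the carbons that react? Here is the step as drawn: `F[C:1]F.C[C:6](C)=[CH:2]Br>>C[C:6]1(C)[C:1](F)(F)[C@H:2]1Br`. The step drawn here, read from left to right, is an addition of a singlet carbene to an alkene (cyclopropanation). Start with the carbene, `F[C:1]F`: its carbon C1 carries two fluorine atoms. The alkene `C[C:6](C)=[CH:2]Br` has a double bond between C6 and C2. C6 bears two methyl groups, and C2 bears a bromine atom and one hydrogen. Which bonds change? C1 binds both ends of that double bond: C1-C6 forms and C1-C2 forms. C6-C2 drops to a single bond. What is new in the product, `C[C:6]1(C)[C@H:2](Br)[C:1]1(F)F`? A three-membered ring of C1, C2 and C6, with C1 now bearing four bonds: two to fluorine and two to ring carbons. Geometries from B3LYP-D3(BJ)/def2-SVP; on them electronic energies in the gas phase, barriers from the separated molecules. This step's barrier is 6.9 kcal/mol at B3LYP/def2-SVP and 2.3 kcal/mol at B3LYP-D3(BJ)/def2-SVP: it moves by -4.6 kcal/mol. The 34 steps of its class computed alike show -5.0 kcal/mol in the median for that change, eight of ten between -5.6 kcal/mol and -3.8 kcal/mol: this step lies inside that span. The barrier at B3LYP-D3(BJ)/def2-SVP of a next step computed alike is estimated by its barrier at B3LYP/def2-SVP with the class's median added, give or take 1.2 kcal/mol: in the class itself that held for eight of ten or more of the steps. With nothing added this step's barriers at B3LYP/def2-SVP and at B3LYP-D3(BJ)/def2-SVP lie 4.6 kcal/mol apart; once the median is added the distance is 0.4 kcal/mol (the sum: 1.9 kcal/mol): within the allowance. This step belongs to the 34 steps counted.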